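Note to self, the step to work through: `[CH2:2]=[O+:7][O-:8].C=CC[CH:4]=[CH2:3]>>C=CC[C@@H:4]1[CH2:2][O:7][O:8][CH2:3]1`. On seeing these structures the forecaster thought the three-atom unit on the left should be highly reactive. The step drawn here, read from left to right, is a 1,3-dipolar cycloaddition of a carbonyl oxide to an alkene. Partner A is `[CH2:2]=[O+:7][O-:8]`, which bears C2, O7 and O8, and partner B is `C=CC[CH:4]=[CH2:3]`, which bears C3 and C4.

Reading the drawing first. In partner A, C2 is doubly bonded to O7, O7 carries the plus charge and O8 carries the minus charge. Partner B has two terminal double bonds with a methylene between them. C3 is the end carbon of the reacting double bond, and C4 is its inner carbon and bears the allyl group. Two bonds form, C2-C4 and O8-C3. C2-O7 drops to a single bond, and C4-C3 drops to a single bond. The product holds a five-membered ring with two adjacent oxygens, and the allyl chain keeps its double bond.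

Back to the forecaster. It reasoned that the cost should come mainly from lost translational and rotational freedom and from distorting the partners toward the ring. It judged that a monosubstituted alkene should be only slightly deactivated against an unsubstituted one. The allyl group was thought to neither donate nor withdraw strongly. The forecaster concluded that this pair should add readily.

For the geometry, the forecaster expected the two new bonds to form unevenly. The allyl group on C4 and the natural length of a carbon-carbon bond should keep C2-C4 the less advanced of the two. O8-C3 should be further along, since C3 is the unhindered end. The forecaster argued that a very exothermic step should have an early transition state. Both distances would then stand far from their product values.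

Lengths now. The optimised structure has C2-C4 at 2.45 Å at the transition state. The forecast of 2.35 Å for C2-C4 proved 0.10 Å too short, which counts as a hit. The carbon-oxygen contact comes in with O8-C3 at 2.42 Å. The forecast of 2.10 Å for O8-C3 proved 0.32 Å too short. For scale, the relaxed ring has C2-C4 at 1.54 Å at the product end of the path and O8-C3 at 1.42 Å.

On to the electrons: the charges are IAO charges and the bond orders are of Wiberg's kind, in the IAO basis, at B3LYP-D3(BJ)/def2-SVP. The forming pair shows a bond order of 0.21 for C2-C4 at the transition state and a bond order of 0.19 for O8-C3. The drawn double bonds come to a bond order of 1.43 for C2-O7 and a bond order of 1.74 for C4-C3. Next the look of the transition state. C2-C4 has made 20% of its change in bond order, and O8-C3 has made 18% of its change in bond order. C2-C4 and O8-C3 are about equally far along at the transition state. On average the two forming bonds stand at 19% of their change in bond order at the transition state. The blind forecast that the transition state would be early holds: this is an early transition state.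

Charge flow is next on my list: partner B has given up 0.06 e of charge at the transition state, and partner A has taken up 0.06 e of charge at the transition state. The orbitals of partner A are the HOMO of partner A at -6.7 eV at B3LYP-D3(BJ)/def2-SVP and the LUMO of partner A at -2.6 eV at B3LYP-D3(BJ)/def2-SVP. Those of partner B are the HOMO of partner B at -7.1 eV at B3LYP-D3(BJ)/def2-SVP and the LUMO of partner B at 0.0 eV at B3LYP-D3(BJ)/def2-SVP. The gap from the HOMO of partner A to the LUMO of partner B at B3LYP-D3(BJ)/def2-SVP, 6.7 eV, is larger than the gap from the HOMO of partner B to the LUMO of partner A at B3LYP-D3(BJ)/def2-SVP, 4.5 eV.

Energies last, and one convention for them: unless something else is named, barriers are counted from the separated molecules and given in electronic energy with zero-point energy, in the gas phase, at ωB97M-V/def2-TZVP//B3LYP-D3(BJ)/def2-SVP. The electronic distortion energy of partner A at B3LYP-D3(BJ)/def2-SVP in the gas phase, 3.2 kcal/mol, and that of partner B, 3.2 kcal/mol, are about the same. Against that distortion stands an electronic interaction energy of -11.8 kcal/mol between the two distorted partners at the transition state at B3LYP-D3(BJ)/def2-SVP in the gas phase. Across the whole step the calculation has a -65.4 kcal/mol reaction energy between the separate, relaxed molecules of the two sides, in electronic energy with zero-point energy at ωB97M-V/def2-TZVP//B3LYP-D3(BJ)/def2-SVP in the gas phase.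

Two barriers remain. From the pre-bound pair the calculation has a 4.5 kcal/mol barrier above the complex of the two partners, in electronic energy with zero-point energy at ωB97M-V/def2-TZVP//B3LYP-D3(BJ)/def2-SVP in the gas phase. The figure to remember is a -0.6 kcal/mol barrier above the separated molecules, in electronic energy with zero-point energy at ωB97M-V/def2-TZVP//B3LYP-D3(BJ)/def2-SVP in the gas phase. The blind forecast of 6.0 kcal/mol for the barrier in electronic energy with zero-point energy above the separated molecules at ωB97M-V/def2-TZVP//B3LYP-D3(BJ)/def2-SVP in the gas phase proved 6.6 kcal/mol too high. Counted from the separated molecules this barrier is negative: the two first bind to a complex 5.1 kcal/mol below them, and the saddle point still lies below where they started.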